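Start with the drawing of the 2-thienyl case: `O=c1o[cH:8][cH:2][cH:6][cH:9]1.c1csc([CH:7]=[CH2:1])c1>>O=C1O[C@@H:8]2[CH:2]=[CH:6][C@H:9]1[C@@H:7](c1cccs1)[CH2:1]2`. The ring molecule `O=c1[cH:9][cH:6][cH:2][cH:8]o1` has C9 next to the carbonyl carbon and C8 next to the ring oxygen. The other molecule `[CH2:1]=[CH:7]c1cccs1` carries its 2-thienyl group directly on C7, while C1 is a plain methylene end. The second member keeps the same ring molecule and puts a cyclopropyl group on C7 in place of the 2-thienyl group: `[CH2:1]=[CH:7]C1CC1`. Two bonds form, C9-C7 and C8-C1, in the same step. C7-C1, C9-C6 and C8-C2 drop to single bonds and C6-C2 rises to a double bond. The one change sits right on an atom that gains a bond, at the end of the double bond that joins the carbon beside the carbonyl.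

The forecaster reasoned that the carbonyl group would pull electron density out of the ring. It expected the best partner to be one whose group could ease partial positive character at C7. A 2-thienyl group should spread that charge over several atoms by conjugation with the vinyl carbon. A cyclopropyl group should also donate through its bent ring bonds, but it was thought to do so more weakly. The forecaster concluded that the 2-thienyl member would have the lower barrier, and it guessed a size for the gap as well.

What follows is electronic energy at ωB97M-V/def2-TZVP on geometries from B3LYP-D3(BJ)/def2-SVP in the gas phase, with each barrier counted from the separated molecules, wherever nothing else is named. The blind forecast that the 2-thienyl member would have the lower barrier holds: the barrier in electronic energy above the separated molecules at ωB97M-V/def2-TZVP//B3LYP-D3(BJ)/def2-SVP in the gas phase for the 2-thienyl member, 19.2 kcal/mol, is lower than that for the cyclopropyl member, 20.4 kcal/mol. On the size of the gap, the blind forecast of 2.0 kcal/mol for the gap by which the 2-thienyl member would lie below the other, both barriers taken in electronic energy above the separated molecules at ωB97M-V/def2-TZVP//B3LYP-D3(BJ)/def2-SVP in the gas phase, came out 0.8 kcal/mol too large, which counts as a hit. Between the two members, the barrier in electronic energy above the separated molecules at ωB97M-V/def2-TZVP//B3LYP-D3(BJ)/def2-SVP in the gas phase of the 2-thienyl member lies 1.2 kcal/mol below that of the cyclopropyl member. The calculation also carries a second pair of barriers for these two members. The barrier in electronic energy above the separated molecules at B3LYP-D3(BJ)/def2-SVP in the gas phase for the 2-thienyl member, 13.1 kcal/mol, is lower than that for the cyclopropyl member, 16.4 kcal/mol.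

That covers the climb itself. What a chemist wants next is a look at the two transition states, bond by bond. The bond orders are of Wiberg's kind, in the IAO basis, at B3LYP-D3(BJ)/def2-SVP. The group stands on C7. The next bond to ask about is C9-C7. The share of its change in bond order that C9-C7 has made at the transition state of the 2-thienyl member, 23%, is smaller than that at the transition state of the cyclopropyl member, 33%. Then comes the bond at the plain methylene end, C8-C1. The share of its change in bond order that C8-C1 has made at the transition state of the 2-thienyl member, 54%, is larger than that at the transition state of the cyclopropyl member, 46%. Within the 2-thienyl member alone, at the transition state of the 2-thienyl member, C9-C7 is less advanced than C8-C1. The two new bonds can also be read as a pair. The mean share of their change in bond order that the two forming bonds have made at the transition state of the cyclopropyl member, 40%, and that at the transition state of the 2-thienyl member, 38%, are about the same. How evenly do the two bonds change? The synchronicity at the transition state of the 2-thienyl member, 0.59, is smaller than that at the transition state of the cyclopropyl member, 0.83. And where on the path does the transition state sit? The transition state is early in both members. That leaves the products, with both new bonds in place. The reaction energy in electronic energy between the separate, relaxed molecules of the two sides at ωB97M-V/def2-TZVP//B3LYP-D3(BJ)/def2-SVP in the gas phase for the 2-thienyl member, -28.6 kcal/mol, is higher than that for the cyclopropyl member, -30.7 kcal/mol.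

Does the progress of C9-C7 at the transition state go along with the barrier here?

In this pair the lower barrier in electronic energy above the separated molecules at ωB97M-V/def2-TZVP//B3LYP-D3(BJ)/def2-SVP in the gas phase goes with the smaller share of its change in bond order that C9-C7 has made at the transition state.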